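Could you take me along the path of this reaction, bond by bond?

Gladly. Let us start at the reactant end of the path, with the two partners as they are drawn on the left of this scheme: `C=C/[CH:4]=[N+:7](\C)[CH2-:1].C/[CH:2]=[CH:3]\OC(F)(F)F>>C=C[C@H:4]1[N:7](C)[CH2:1][C@@H:3](OC(F)(F)F)[C@H:2]1C`.

The step drawn here, read from left to right, is a 1,3-dipolar cycloaddition of an azomethine ylide to an alkene.

Take the ylide. Its middle atom is N7, which carries a formal positive charge and a methyl group. On one side N7 is joined by a double bond to C4, and C4 bears a vinyl group. On the other side N7 is joined by a single bond to C1, a methylene end with a formal negative charge. Now the alkene. Its double bond runs between C2 and C3. C2 bears a methyl group, and C3 bears a trifluoromethoxy group through its oxygen.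

Read the right side of the scheme and you can see what has to happen. Two bonds form: C4-C2 and C1-C3. C4-N7 drops to a single bond, and C2-C3 drops to a single bond. N7 and C1 carry no formal charge in the drawn product. That product holds a five-membered ring with one nitrogen in it, and the vinyl group stays outside the ring. C2, C3 and C4 are drawn as stereocentres. The path told here is the endo one, with the methyl group as the reference.

A note on conventions: what follows is electronic energy at B3LYP-D3(BJ)/def2-SVP in the gas phase, with each barrier counted from the complex of the two partners, wherever nothing else is named. Likewise, by bond order is meant the Wiberg bond order in the IAO basis, by charge the IAO charge.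

Now keep your eye on the two pairs of atoms that are to be joined, C4 with C2 and C1 with C3. 25% into the stretch of the path in which the bonds change, the electronic energy at B3LYP-D3(BJ)/def2-SVP in the gas phase stands at 6.7 kcal/mol above the complex of the two partners; C4-C2 is 2.66 Å long (bond order 0.15), C1-C3 is 2.40 Å long (0.20).

Where does the transition state lie? The transition state comes at 34% of the stretch of the path in which the bonds change.

How high does it stand? The calculation gives a barrier of 7.3 kcal/mol above the complex of the two partners, in electronic energy at B3LYP-D3(BJ)/def2-SVP in the gas phase. Beside it stands a barrier of 8.3 kcal/mol above the complex of the two partners, in electronic energy at ωB97M-V/def2-TZVP//B3LYP-D3(BJ)/def2-SVP in the gas phase.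

How far have the forming bonds come at that saddle point? At the transition state the two forming bonds stand, on average, at 26% of their change in bond order; under 40% counts as early and over 60% as late, so it is early; the per cent of the stretch measures something else, the place on the way. The path runs in one stage.

Look once more at the atoms C4, C2, C1 and C3. 50% into the stretch of the path in which the bonds change, the electronic energy at B3LYP-D3(BJ)/def2-SVP in the gas phase stands at 3.6 kcal/mol above the complex of the two partners; C4-C2 is 2.41 Å long (bond order 0.41), C1-C3 is 2.02 Å long (0.59). The path goes on beyond the point at 50% of that stretch: the energy there is still 55.0 kcal/mol above the minimum at the product end of the path. The step has a reaction energy of -51.4 kcal/mol between the minima at the two ends of the path, in electronic energy at B3LYP-D3(BJ)/def2-SVP in the gas phase. On the same geometries the more reliable ωB97M-V/def2-TZVP gives this step a reaction energy of -61.9 kcal/mol.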